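Take the reactant, `CO[C:5]1=[CH:8][C@H:2](N(C)C(C)=O)[C:1]1=O`, and read round its four-membered ring. C5 carries a methoxy group through its oxygen, and its neighbour C8 carries one hydrogen, with a double bond between the two. C1 is the carbonyl carbon of the ring, bonded to C5 on one side and to C2 on the other. C2 holds one hydrogen and a nitrogen, and that nitrogen bears a methyl group and an acetyl group. With four different neighbours, C2 is a stereocentre.

Where does this molecule go? Set the product beside it: `CO[C:5](/[CH:8]=[CH:2]/N(C)C(C)=O)=[C:1]=O`. What has happened to the ring? It is gone. An open chain now runs from the nitrogen through C2 and C8 to C5, and C5, still holding its methoxy group, ends in a ketene, with C1 and its oxygen at the far end.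

Which bond has to break? C1-C2 breaks, the ring bond between the carbonyl carbon and the carbon bearing the nitrogen, and no two atoms that were apart become bonded. The other three ring bonds stay in place and change their order. Count the carbon-carbon double bonds: one in the reactant, two in the product, while the carbonyl at C1 stays. The methoxy group and the acetyl group on nitrogen are passengers, since none of their bonds changes. And what of the stereocentre? In the product C2 has three neighbours, so the stereocentre is gone, and the C8-C2 double bond is drawn trans, with C5 and the nitrogen on opposite sides.

So one molecule opens by itself, with no partner. How high is the pass on the way to that open chain?

Energies are electronic, at B3LYP-D3(BJ)/def2-SVP; the barrier is counted from the minimum at the reactant end of the path; each number in a solvent rests on single points at the gas-phase geometries and is set against the gas phase; 0.5 kcal/mol or less counts as about the same. The calculation gives this ring opening a barrier of 22.7 kcal/mol in the gas phase. For acetonitrile, the conductor-like model raises the barrier by 1.0 kcal/mol; SMD raises it by 1.2 kcal/mol. For toluene, the conductor-like model raises the barrier by 0.5 kcal/mol; SMD raises it by 0.7 kcal/mol: the first counts as about the same as in the gas phase. Between the two solvents in the conductor-like model the barrier differs by 0.5 kcal/mol, which counts as about the same. The charges are IAO charges. The labelled atoms are the four ring carbons as drawn, with C1 the carbonyl carbon, C2 the carbon bearing the nitrogen, C5 the carbon bearing the methoxy group and C8 the carbon between C5 and C2; C1-C2 breaks, C1-C5 rises to a double bond, C8-C2 rises to a double bond and C5-C8 drops to a single bond. At the transition state the labelled atoms bear about as much charge, signs aside, as at the reactant end of the path. In every 100 steps computed alike whose labelled atoms bear about as much charge, signs aside, at the transition state, acetonitrile in the conductor-like model lowers the barrier in 48, raises it in 17 and leaves it about the same in 35: this step belongs to the 17 with the higher barrier; in SMD acetonitrile raises this step's barrier.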